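Two molecules stand on the left of `[CH:7]#[N+:2][CH2-:3].COC[C:5]1=[CH:6]CCC1>>COC[C@:5]12CCC[C@H:6]1[CH2:3][N:2]=[CH:7]2`. In the ring alkene, C5 carries the methoxymethyl group and a ring methylene, while C6 carries one hydrogen and a ring methylene. In the dipole, C7 carries one hydrogen and is triple-bonded to N2, which has a formal positive charge. N2 is also bonded to C3, a methylene carbon with a formal negative charge. The step drawn here, read from left to right, is a 1,3-dipolar cycloaddition of a nitrile ylide to an alkene. The bonds C7-C5 and C3-C6 form, C5-C6 drops to a single bond, and N2-C7 drops to a double bond. A five-membered ring containing N2 closes onto the five-membered carbocycle.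

The forecaster reasoned that the dipole was energy-rich and strongly polarized, with a small frontier orbital gap to a simple alkene. It thought the intrinsic barrier for addition to an unactivated double bond should be low. Bonding to C5 would create a quaternary junction and the side chain would have to move aside. The ring alkene should also be less flexible than an open-chain alkene. The forecaster judged that these features would raise the barrier somewhat. For the reaction energy, the forecaster reasoned that two pi bonds were traded for two carbon-carbon sigma bonds. It expected the quenching of the charge-separated ylide to add to the gain. The step should be strongly exothermic, with the new quaternary carbon expected to trim the gain a little.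

From here on, energies are given in electronic energy at ωB97M-V/def2-TZVP//B3LYP-D3(BJ)/def2-SVP in the gas phase and a barrier is counted from the separated molecules, unless something else is named. The calculation gives an 8.3 kcal/mol barrier at ωB97M-V/def2-TZVP//B3LYP-D3(BJ)/def2-SVP in the gas phase, in electronic energy, above the separated molecules. The blind forecast of 12.0 kcal/mol for the barrier in electronic energy above the separated molecules at ωB97M-V/def2-TZVP//B3LYP-D3(BJ)/def2-SVP in the gas phase proved 3.7 kcal/mol too high.

The same saddle point can be quoted in other kinds of energy. The first correction yields a 9.7 kcal/mol barrier at ωB97M-V/def2-TZVP//B3LYP-D3(BJ)/def2-SVP in the gas phase, in electronic energy with zero-point energy, above the separated molecules. The next entry is a 9.0 kcal/mol barrier at ωB97M-V/def2-TZVP//B3LYP-D3(BJ)/def2-SVP in the gas phase, in enthalpy, above the separated molecules. The free energy of activation is the free energy of the saddle point minus that of the starting molecules in their standard state. This quantity appears as a 22.1 kcal/mol barrier at ωB97M-V/def2-TZVP//B3LYP-D3(BJ)/def2-SVP in the gas phase, in free energy (harmonic, 1 atm), above the separated molecules. A change of standard state yields a 20.2 kcal/mol barrier at ωB97M-V/def2-TZVP//B3LYP-D3(BJ)/def2-SVP in the gas phase, in free energy (harmonic, 1 M), above the separated molecules. The series closes with a 20.3 kcal/mol barrier at ωB97M-V/def2-TZVP//B3LYP-D3(BJ)/def2-SVP in the gas phase, in free energy (low modes after Grimme, 1 M), above the separated molecules.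

The level of theory is the next variable. One set of structures, the saddle point and the minima on both sides as optimised at B3LYP-D3(BJ)/def2-SVP, gives a barrier in electronic energy above the separated molecules in the gas phase of 5.2 kcal/mol at B3LYP-D3(BJ)/def2-SVP, 7.5 kcal/mol at B3LYP-D3(BJ)/def2-TZVP, 6.8 kcal/mol at M06-2X/6-311+G(d,p), 4.5 kcal/mol at PBE0-D3(BJ)/def2-SVP and 8.3 kcal/mol at ωB97M-V/def2-TZVP.

Continuum models of the medium come last: the barrier, counted from the separated molecules, rises by 2.1 kcal/mol on the way from the gas phase into the SMD (solvation model based on density) continuum model of acetonitrile, at B3LYP-D3(BJ)/def2-SVP, in electronic energy, and the barrier, counted from the separated molecules, rises by 1.4 kcal/mol on the way from the gas phase into the SMD (solvation model based on density) continuum model of toluene, at B3LYP-D3(BJ)/def2-SVP, in electronic energy.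

The path leads on to the product. The step has a -71.2 kcal/mol reaction energy at ωB97M-V/def2-TZVP//B3LYP-D3(BJ)/def2-SVP in the gas phase, in electronic energy, between the minima at the two ends of the path. The calculation also finds a -77.2 kcal/mol reaction energy at ωB97M-V/def2-TZVP//B3LYP-D3(BJ)/def2-SVP in the gas phase, in electronic energy, between the separate, relaxed molecules of the two sides. The blind forecast of -52.0 kcal/mol for the reaction energy in electronic energy between the separate, relaxed molecules of the two sides at ωB97M-V/def2-TZVP//B3LYP-D3(BJ)/def2-SVP in the gas phase proved 25.2 kcal/mol too high.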